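Four bonds to hydrogen have to be made or broken in `N[C:1](N[CH2:6][OH:2])=[O:8]>>N[CH:1](N[CH:6]=[O:2])[OH:8]`: C1-H6 and O8-H2 form, C6-H6 and O2-H2 break. This step is classed by the bonds that change in it: a carbon-hydrogen bond forms, a hydrogen-oxygen bond forms, a carbon-hydrogen bond breaks, a hydrogen-oxygen bond breaks, a carbon-oxygen single bond becomes a double bond and a carbon-oxygen double bond becomes a single bond; the other members are steps that start from one molecule, taken from two public data sets and computed anew, that share this pattern. For the class it counts which bonds change and which of them share an atom, nothing else in the molecule; no member has more than 10 non-hydrogen atoms. What goes in is a urea with a hydroxymethyl group on one of its nitrogens. C1 is the urea carbon: it carries O8 as its carbonyl oxygen, a free amino group and the nitrogen that links it to C6. C6 is the carbon of the hydroxymethyl group, with H6, one further hydrogen and the hydroxyl oxygen O2 on it, and H2 is the hydroxyl hydrogen on O2. Both hydrogens that change partners start on neighbouring atoms of this one group, and both end up at the carbonyl group, H6 on its carbon and H2 on its oxygen. C1-O8 drops to a single bond, and C6-O2 rises to a double bond. At the saddle point the reacting atoms form a ring of six atoms: C1, H6, C6, O2, H2 and O8. What comes out has a formyl group on the linking nitrogen, with C6 bearing O2 as its carbonyl oxygen and one hydrogen. C1 now bears four single bonds, to the former H6, to the hydroxyl oxygen O8 and to both nitrogens. One level throughout, B3LYP-D3(BJ)/def2-SVP, gas phase, geometries and harmonic frequencies included; in this class one molecule passes through the saddle point; each barrier is taken from the minimum at the reactant end of the path. No vibration is ever at rest; what all of them keep at absolute zero is the zero-point energy, and its change enters the barrier. This step's barrier is 70.2 kcal/mol in electronic energy and 66.3 kcal/mol with zero-point energy: a correction of -3.9 kcal/mol. Counted over 76 of the class's steps, the correction has a median of -4.2 kcal/mol; the middle four fifths reach from -5.1 kcal/mol to -3.3 kcal/mol; the step told here lies inside that range. The rule to carry over: electronic barrier less 4.2 kcal/mol gives the barrier with zero-point energy, within 0.9 kcal/mol for at least four in five counted steps. What the median correction gives here, 66.0 kcal/mol, misses the computed 66.3 kcal/mol by 0.3 kcal/mol: inside the margin.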